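The reactant `[H]/[N:7]=[N:1]/[C:2](N)([NH2:6])[NH:9]C` gathers four nitrogen substituents on one carbon. C2 carries the azo nitrogen N1, an unlabelled amino group, the amino group N6, and the methylamino nitrogen N9 with its hydrogen H9. N1 is doubly bonded to the terminal nitrogen N7, which bears a hydrogen of its own. In the product `C/[N:9]=[C:2](\N)[N:1]([NH2:7])[NH2:6]` the amino group N6 sits on N1, the former H9 sits on N7, and C2 keeps three nitrogen neighbours. Read off the drawings, C2-N6 breaks and N1-N6 forms, which moves the amino group to the neighbouring atom. N9-H9 breaks and N7-H9 forms, which carries the hydrogen to the end of the azo unit. C2-N9 rises to a double bond, and N1-N7 drops to a single bond. The reacting atoms form a ring of six atoms at the transition state.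

A forecaster who saw only these structures reasoned from the substituents on C2. The forecaster thought that the nitrogen lone pairs around C2 could assist the departure of N6. It reasoned that the move of N6 is the heaviest motion of the step. It therefore expected C2-N6 to loosen before N9-H9, with the hydrogen transfer trailing and finishing only beyond the saddle point. The forecaster pictured the path as running in two stages over a single saddle. The saddle itself was expected to be central, with the old bond stretched and the new bonds still incomplete. The forecaster argued that N1 would accept the amino group poorly until the hydrogen transfer had begun to drain the azo double bond. It expected this, with the bridged geometry of the migrating group, to make the step costly in energy.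

Two conventions are needed to follow the path: energies are given in electronic energy at B3LYP-D3(BJ)/def2-SVP in the gas phase, unless something else is named, and a barrier is counted from the minimum at the reactant end of the path, and bond orders are Wiberg bond orders in the IAO basis and charges are IAO charges.

What stands where at the reactant end of the stretch? The four bonds to watch are the two around H9 and the two around N6: at 1% of the stretch of the path in which the bonds change the electronic energy at B3LYP-D3(BJ)/def2-SVP in the gas phase is 9.3 kcal/mol above the minimum at the reactant end of the path, with N7-H9 at 1.91 Å (bond order 0.06), N1-N6 at 2.22 Å (0.10), N9-H9 at 1.01 Å (0.84), C2-N6 at 1.51 Å (0.90).

The next thing to look at is the top of the profile, with the same four bonds. As to its position, the transition state lies at 38% of the stretch of the path in which the bonds change. In the optimised saddle-point region, at 38% of the stretch of the path in which the bonds change the electronic energy at B3LYP-D3(BJ)/def2-SVP in the gas phase is 50.4 kcal/mol above the minimum at the reactant end of the path, with N7-H9 at 1.10 Å (bond order 0.67), N1-N6 at 2.08 Å (0.40), N9-H9 at 1.61 Å (0.22), C2-N6 at 1.79 Å (0.47). For the hydrogen, at the transition state, N9-H9 and N7-H9 are about equally far along. For the incoming amino group, at the transition state, N1-N6 is less advanced than N7-H9.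

Do the bonds change one after the other? The hydrogen transfer can be placed against the new nitrogen-nitrogen bond: along the path N9-H9 and N7-H9 change together, and along the path N9-H9 changes before N1-N6. On the sequence of the two breaking bonds, the blind forecast that C2-N6 would change before N9-H9 along the path has the numbers leaning against it: at the transition state they put N9-H9 ahead, though not by enough on every measure for a firm call. Regarding the form of the path, the forecast that the path would run in two stages does not hold: along the path the bonds change in one stage. The forecast that the transition state would be central holds: judged by how far the bond changes have come, the transition state is central.

How high is the climb? The path itself yields a barrier in electronic energy above the minimum at the reactant end of the path at B3LYP-D3(BJ)/def2-SVP in the gas phase that comes to 50.4 kcal/mol. A single-point evaluation on the same geometries returns a barrier in electronic energy above the minimum at the reactant end of the path at ωB97M-V/def2-TZVP//B3LYP-D3(BJ)/def2-SVP in the gas phase that comes to 59.2 kcal/mol. For the height at the level of the geometry, the blind forecast of 45.0 kcal/mol for the barrier in electronic energy above the minimum at the reactant end of the path at B3LYP-D3(BJ)/def2-SVP in the gas phase lies 5.4 kcal/mol under the calculated value.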